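`[CH:2]#[CH:6].[H]/N=C/[N:3](N)[OH:1]`

Bonds to make: N3-C6 and H1-C2. Bond to break: O1-H1. C6-C2 is the triple bond of `[CH:2]#[CH:6]` and is drawn as a double bond in `[H]/N=C/[N+:3](N)([O-:1])[CH:6]=[CH2:2]`. The partner is `[H]/N=C/[N:3](N)[OH:1]`, where N3 carries three groups: the hydroxyl oxygen O1, an amino group and the carbon of an imine group. In the drawn product N3 carries four groups, the new one being the vinyl group attached through C6. The formal charges are plus on N3 and minus on O1. H1 has gone from O1 to C2, the other carbon of the old triple bond, and C2 is now a methylene end. C6 keeps its own hydrogen. All of this happens in one step, with one saddle point between the separated molecules and `[H]/N=C/[N+](N)([O-])C=C`.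

The saddle point and the minima on both sides were optimised at B3LYP-D3(BJ)/def2-SVP. Every other level below is a single point on those structures. How high is the barrier at the geometry's own level? What does each other level do to that number, and in which direction?

One convention to keep in mind: unless something else is named, an energy here is an electronic energy at B3LYP-D3(BJ)/def2-SVP in the gas phase, and a barrier is counted from the separated molecules. I take the shifts here, and the barriers behind them.

Start with the dispersion term in the geometry's own level. At B3LYP-D3(BJ)/def2-SVP, in electronic energy, the D3(BJ) dispersion term lowers the barrier, counted from the separated molecules, by 4.7 kcal/mol. Next comes a level with another functional and another basis set. Set against B3LYP-D3(BJ)/def2-SVP, M06-2X/def2-TZVP//B3LYP-D3(BJ)/def2-SVP raises the barrier, counted from the separated molecules, by 6.6 kcal/mol, both in electronic energy in the gas phase. The last level keeps that basis set and changes the functional. Set against B3LYP-D3(BJ)/def2-SVP, ωB97M-V/def2-TZVP//B3LYP-D3(BJ)/def2-SVP raises the barrier, counted from the separated molecules, by 6.3 kcal/mol, both in electronic energy in the gas phase.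

Now the barriers themselves, in the same order of levels, with the geometry's own level at the head. Keeping the structures of the saddle point and of the minima on both sides as B3LYP-D3(BJ)/def2-SVP gave them, the barrier in electronic energy above the separated molecules in the gas phase is 16.8 kcal/mol at B3LYP-D3(BJ)/def2-SVP, 21.5 kcal/mol at B3LYP/def2-SVP, 23.4 kcal/mol at M06-2X/def2-TZVP and 23.1 kcal/mol at ωB97M-V/def2-TZVP.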